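Notes to self, groups first: in `C[C@H:8]1[C:4](=[O:2])[CH2:7][CH:1]=[C:5]1c1cccc(C#N)c1>>C/[CH:8]=[C:5](/c1cccc(C#N)c1)[CH:1]=[CH2:7].[C-:4]#[O+:2]` the carbonyl carbon C4 has C8 on one side, carrying a methyl group and one hydrogen, and the methylene carbon C7 on the other. Next to C8 stands C5, which carries a phenyl ring with a cyano group meta to the point of attachment. C5 is double-bonded to C1, a carbon with one hydrogen, and C1 is bonded to C7.

The step drawn here, read from left to right, is a cheletropic loss of carbon monoxide from a cyclic ketone to a diene.

The reactant is one five-membered carbocycle, running C4, C7, C1, C5, C8 and back to C4, with O2 double-bonded to C4 and a single stereocentre at C8. The fragment that leaves is C4 with O2, and it takes neither ring neighbour along: C8-C4 breaks and C7-C4 breaks. No new connection between atoms appears. C4 is left bonded to O2 alone, and `[C-:4]#[O+:2]` is drawn with a triple bond between them, a formal negative charge on C4 and a formal positive charge on O2.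

The other four ring carbons stay linked as an open chain, C8, C5, C1, C7. C8-C5 rises to a double bond, C1-C7 rises to a double bond, and C5-C1 drops to a single bond. That gives the diene `[CH2:7]=[CH:1]/[C:5](=[CH:8]\C)c1cccc(C#N)c1`. C8 now bears the methyl group and one hydrogen and is no longer a stereocentre, C7 is a terminal methylene, and C5 keeps the aryl ring. As drawn, the methyl group and the aryl ring lie on opposite sides of the new double bond at C8. Every hydrogen stays on the carbon that bore it.

Both barriers count from the reactant at its lowest located minimum, at B3LYP-D3(BJ)/def2-SVP in the gas phase, with geometries and harmonic frequencies of that level; in this class one molecule passes through the saddle point.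

Zero-point energy is what a molecule's vibrations keep at absolute zero; a barrier takes in its change from starting point to saddle point.

57.4 kcal/mol in electronic energy, 54.6 kcal/mol with zero-point energy: a correction of -2.8 kcal/mol.

383 reactions counted for the class: a median correction of -2.5 kcal/mol, four in five between -2.8 kcal/mol and -2.3 kcal/mol.

A margin of 0.3 kcal/mol around the electronic barrier less 2.5 kcal/mol took in at least four in five of these reactions: keep it for a further reaction.

Here: 57.4 kcal/mol less 2.5 kcal/mol leaves 54.9 kcal/mol, against 54.6 kcal/mol computed: 0.3 kcal/mol apart, inside the margin.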